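`C[C:9]#[N+:5][O-:1].CC[C:8]#[C:3]C(=O)OC`

At the transition state of this step the reacting atoms form a ring of five atoms, O1, N5, C9, C8 and C3, and the reaction as drawn carries their labels: `C[C:9]#[N+:5][O-:1].CC[C:8]#[C:3]C(=O)OC>>CC[c:8]1[c:9](C)[n:5][o:1][c:3]1C(=O)OC`. Three of those atoms come from the nitrile oxide `C[C:9]#[N+:5][O-:1]`: C9 carries a methyl group and is triply bonded to N5, N5 bears a formal positive charge, and O1, attached to N5, bears a formal negative charge. The other two come from the alkyne `CC[C:8]#[C:3]C(=O)OC`, where C8 carries an ethyl group, C3 carries the methyl ester group, and a triple bond joins C8 to C3. The methyl, ethyl and ester groups stand on the same carbons on both sides of the arrow.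

The drawn product `CC[c:8]1[c:9](C)[n:5][o:1][c:3]1C(=O)OC` tells which way round the two molecules join. C9-C8 forms, so the carbon with the methyl group ends up bonded to the carbon with the ethyl group. O1-C3 forms in the same step, so the ester group stands on a ring carbon bonded directly to oxygen. Read in sequence round the product ring, the atoms run C3, C8, C9, N5, O1, and back to C3. C9-N5 drops to a double bond, and C8-C3 drops to a double bond as well. N5-O1 is drawn as a single bond on both sides of the arrow. The formal charges on N5 and O1 appear nowhere in the product as drawn. The drawings fix which atoms are joined; the height of the barrier to that joining is left open by them.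

No structure was relaxed in a solvent: each number there rests on single points at the gas-phase geometries and is set against the gas phase; energies are electronic, at B3LYP-D3(BJ)/def2-SVP, the barrier counted from the complex of the two partners; 0.5 kcal/mol or less counts as about the same. The calculation finds a barrier of 19.6 kcal/mol in the gas phase. In acetonitrile the conductor-like model lowers the barrier by 2.5 kcal/mol and SMD lowers it by 2.5 kcal/mol. In toluene the conductor-like model lowers the barrier by 1.3 kcal/mol and SMD lowers it by 0.7 kcal/mol. In the conductor-like model the barrier comes out 1.2 kcal/mol lower in acetonitrile than in toluene. The charges are IAO charges. The labelled atoms are, as drawn, O1, N5 and C9 of the nitrile oxide and C8 and C3 of the alkyne, and at them C9-C8 and O1-C3 form, while C9-N5 and C8-C3 drop to double bonds. Signs aside, the labelled atoms bear 0.15 e less charge at the transition state than at the reactant end of the path. Of every 100 steps computed alike whose labelled atoms bear over 0.10 e less charge, signs aside, at the transition state, acetonitrile in the conductor-like model lowers the barrier in 31, leaves it about the same in 36 and raises it in 33: this step is one of the 31 with the lower barrier; in SMD acetonitrile lowers this step's barrier.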